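In `C[C:7]#[N+:6][CH2-:8].CC[C:3](C1CC1)=[O:9]>>CC[C@:3]1(C2CC2)[C:7](C)=[N:6][CH2:8][O:9]1`, a methyl group sits on C7, C8 is a methylene end, and C3 carries an ethyl group and a cyclopropyl ring next to its oxygen O9. Partner A is `[CH2-:8][N+:6]#[C:7]C`, which bears N6, C7 and C8, and partner B is `CC[C:3](=[O:9])C1CC1`, which bears C3 and O9. As drawn, from left to right, this step is a 1,3-dipolar cycloaddition of a nitrile ylide to a carbonyl group.

Two bonds form, C7-C3 and C8-O9. C3-O9 drops to a single bond, and C7-N6 drops from a triple to a double bond. The product as drawn holds a five-membered ring, with the ethyl and cyclopropyl groups on one ring carbon and the methyl group on the carbon of its carbon-nitrogen double bond.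

Does the path pause at an intermediate, or is there one passage from the partners to the ring? The path has a single stage, and its saddle point has a single imaginary frequency of 264i cm-1.

How long are the two new bonds at that point? The optimised structure has C7-C3 at 2.08 Å and C8-O9 at 2.44 Å at the transition state. For comparison, the ring has C7-C3 at 1.53 Å at the product end of the path and C8-O9 at 1.43 Å.

Which of the two new bonds has come further? The bond orders are of Wiberg's kind, in the IAO basis and the charges are IAO charges, at B3LYP-D3(BJ)/def2-SVP. On that scale, the saddle point has a C7-C3 bond order of 0.38 at the transition state and a C8-O9 bond order of 0.17. C7-C3 has covered 40% of the way to its product bond order, while C8-O9 has covered 17% of the way to its product bond order. C7-C3 is further along than C8-O9 at the transition state, and the saddle point is early.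

How do the two forming bonds share the motion of the imaginary mode? C7-C3 makes up 47% of the stretching of the two forming bonds in the imaginary mode, and C8-O9 makes up 53% of the stretching of the two forming bonds in the imaginary mode.

What of two of the other bonds at the reacting atoms? The same structure has a C3-O9 bond order of 1.54 at the transition state and a C8-N6 bond order of 1.57.

Which partner gives electrons to the other? Two orbital pairings are open, and the gap from the HOMO of partner A to the LUMO of partner B at B3LYP-D3(BJ)/def2-SVP, 4.8 eV, is smaller than the gap from the HOMO of partner B to the LUMO of partner A at B3LYP-D3(BJ)/def2-SVP, 6.6 eV. In the calculation, partner A has given up 0.30 e of charge at the transition state, and partner B has taken up 0.30 e of charge at the transition state.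

How high is the climb to this saddle point? Energies are given in electronic energy at ωB97M-V/def2-TZVP//B3LYP-D3(BJ)/def2-SVP in the gas phase and a barrier is counted from the complex of the two partners, unless something else is named. The calculation gives an 8.8 kcal/mol barrier in electronic energy above the complex of the two partners at ωB97M-V/def2-TZVP//B3LYP-D3(BJ)/def2-SVP in the gas phase.

Where does the step end? It closes with a -52.7 kcal/mol reaction energy in electronic energy between the minima at the two ends of the path at ωB97M-V/def2-TZVP//B3LYP-D3(BJ)/def2-SVP in the gas phase.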